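`Br[C:1]#[N+:3][O-:2].COC(=O)c1cccc(/[CH:9]=[N:8]/C)c1`

Two bonds have to be made, C1-N8 and O2-C9, in the reaction `Br[C:1]#[N+:3][O-:2].COC(=O)c1cccc(/[CH:9]=[N:8]/C)c1>>COC(=O)c1cccc([C@H:9]2[O:2][N:3]=[C:1](Br)[N:8]2C)c1`. The step drawn here, read from left to right, is a 1,3-dipolar cycloaddition of a nitrile oxide to an imine. In the nitrile oxide, C1 bears a bromine atom and is triple-bonded to N3; N3 carries a formal positive charge and is bonded to O2, which carries a formal negative charge. The imine has a double bond between N8 and C9. N8 bears a methyl group, and C9 bears one hydrogen and a benzene ring. That ring carries a methyl ester group meta to C9. The new bond C1-N8 joins the carbon of the nitrile oxide to the nitrogen of the imine, and the new bond O2-C9 joins the oxygen of the nitrile oxide to the imine carbon. Nothing is drawn as leaving: N8-C9, double in the imine, drops to a single bond, and C1-N3, triple in the nitrile oxide, is drawn double in the product. The product has a new ring of five atoms, free of formal charges. In that ring C1 bears the bromine and N8 the methyl group, while C9, a stereocentre as drawn, bears hydrogen and the ester-substituted benzene ring. Geometries from B3LYP-D3(BJ)/def2-SVP; on them electronic energies in the gas phase, barriers from the separated molecules. This step's barrier reads 12.7 kcal/mol at B3LYP/def2-SVP and 3.6 kcal/mol at B3LYP-D3(BJ)/def2-SVP, a move by -9.1 kcal/mol. The median move among 76 steps of its class computed alike is -7.6 kcal/mol; eight of ten of those steps lie between -9.1 kcal/mol and -5.9 kcal/mol: this step lies at the lower edge of that span. Add the class's median to a barrier at B3LYP/def2-SVP: in eight of ten or more of these steps the sum lay within 1.7 kcal/mol of the barrier at B3LYP-D3(BJ)/def2-SVP; on a next step of the class allow for as much. If nothing is added, this step's barrier at B3LYP/def2-SVP is 9.1 kcal/mol off the one at B3LYP-D3(BJ)/def2-SVP; with the median added the sum reads 5.1 kcal/mol and misses by 1.5 kcal/mol: within the allowance. This step is itself among the 76 steps counted.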